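What happens in this step between a three-carbon amino diol and an imine, and how high is its barrier?

The groups on the reacting atoms are the place to begin, and they stand in the step as drawn: `N[CH2:4][CH:9](CO)[OH:1].[NH:7]=[CH2:2]>>OC[CH:9]=[O:1].N[CH2:4][CH2:2][NH2:7]`. Steps of two public data sets, computed anew, with the same pattern of forming, breaking and order-changing bonds between the same elements make up its class.

The diol is a chain of three carbons. C9, the middle carbon, bears the hydroxyl oxygen O1 with its hydrogen H1, one hydrogen of its own and a hydroxymethyl group. The fourth bond of C9 goes to C4, a methylene carbon that bears an amino group. So C9 carries oxygen directly, and nitrogen stands one atom away, on C4. The hydroxyl group of the hydroxymethyl group takes no part in the bonds that change. The other molecule is methanimine: C2 is a methylene end, doubly bonded to N7, and N7 bears one hydrogen.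

Four atoms of the diol and two of the imine react. The C9-C4 bond breaks, and the C2-C4 bond forms, so C4 moves with its amino group from C9 to C2. The O1-H1 bond breaks, and the N7-H1 bond forms. C9-O1 rises to a double bond, and C2-N7 drops to a single bond. At the saddle point these reacting atoms form a ring of six atoms: C4, C9, O1, H1, N7 and C2.

Two molecules result. In `[O:1]=[CH:9]CO`, C9 is now an aldehyde carbon with O1 as its carbonyl oxygen. In `N[CH2:4][CH2:2][NH2:7]`, the new C2-C4 bond gives a two-carbon chain with an amino group at each end, and N7 now bears two hydrogens, the former H1 among them.

Geometries from B3LYP-D3(BJ)/def2-SVP; on them electronic energies in the gas phase, barriers from the separated molecules. The barrier of this step: 61.5 kcal/mol at B3LYP/def2-SVP; 55.7 kcal/mol at B3LYP-D3(BJ)/def2-SVP; the move, -5.8 kcal/mol. The 130 steps of its class computed alike show -6.7 kcal/mol in the median for that change, eight of ten between -8.1 kcal/mol and -5.5 kcal/mol: this step lies inside that span. What to allow for on a next step of this class computed alike: 1.4 kcal/mol around the barrier at B3LYP/def2-SVP with the class's median added, as in eight of ten or more of these steps. For this step too the sum came within the allowance: 54.8 kcal/mol, 0.9 kcal/mol from its barrier at B3LYP-D3(BJ)/def2-SVP; with nothing added the two barriers lie 5.8 kcal/mol apart; this step is itself among the 130 steps counted.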